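Bonds to track in `c1ccc(Cc2ccc[n:6][c:1]2[N:4]=[N+:9]=[N-:5])cc1>>c1ccc(Cc2ccc[n:6]3[n:5][n:9][n:4][c:1]23)cc1`: N6-N5 is the one bond that forms, and no bond is drawn as breaking. C1-N4 and N9-N5 are the other two to keep an eye on; the atoms of each pair stay bonded on both sides of the arrow. Reading the left side: the ring nitrogen N6 is bonded to C1, C1 carries the chain N4, N9, N5, and N5 is the free end of that chain, with a formal negative charge against the formal positive charge on N9. Joining N5 to N6 brings the chain back onto the ring. The drawn product has a new five-membered ring of four nitrogens and one carbon, fused to the six-membered ring. The benzyl group on the neighbouring ring carbon is untouched as drawn.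

The step drawn here, read from left to right, is an azide-tetrazole ring closure.

The saddle point and the minima on both sides were optimised at B3LYP-D3(BJ)/def2-SVP, and every other level in these notes is a single point on those geometries. What's open: how high is the barrier to closing N6-N5, what is the reaction energy, and how far does each number differ from level to level?

What follows is electronic energy at B3LYP-D3(BJ)/def2-SVP in the gas phase wherever nothing else is named, with each barrier counted from the reactant at its lowest located minimum.

At the geometry's own level, the ring closure costs a barrier of 19.1 kcal/mol in electronic energy above the reactant at its lowest located minimum at B3LYP-D3(BJ)/def2-SVP in the gas phase. Its two ends are separated by a reaction energy of -0.7 kcal/mol in electronic energy between the separate, relaxed molecules of the two sides at B3LYP-D3(BJ)/def2-SVP in the gas phase.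

Basis set next, with the same functional. Here the calculation finds a barrier of 16.6 kcal/mol in electronic energy above the reactant at its lowest located minimum at B3LYP-D3(BJ)/6-31G(d)//B3LYP-D3(BJ)/def2-SVP in the gas phase, and the step comes with a reaction energy of -4.1 kcal/mol in electronic energy between the separate, relaxed molecules of the two sides at B3LYP-D3(BJ)/6-31G(d)//B3LYP-D3(BJ)/def2-SVP in the gas phase. Set against B3LYP-D3(BJ)/def2-SVP, B3LYP-D3(BJ)/6-31G(d)//B3LYP-D3(BJ)/def2-SVP lowers the barrier, counted from the reactant at its lowest located minimum, by 2.5 kcal/mol, both in electronic energy in the gas phase.

Now the other functionals on the original basis set. One of them puts the saddle point at a barrier of 19.4 kcal/mol in electronic energy above the reactant at its lowest located minimum at PBE0-D3(BJ)/def2-SVP//B3LYP-D3(BJ)/def2-SVP in the gas phase, with a reaction energy of -5.1 kcal/mol in electronic energy between the separate, relaxed molecules of the two sides at PBE0-D3(BJ)/def2-SVP//B3LYP-D3(BJ)/def2-SVP in the gas phase for the whole step. Set against B3LYP-D3(BJ)/def2-SVP, PBE0-D3(BJ)/def2-SVP//B3LYP-D3(BJ)/def2-SVP moves the barrier, counted from the reactant at its lowest located minimum, by 0.3 kcal/mol, which counts as about the same, both in electronic energy in the gas phase. The second one brings a barrier of 20.6 kcal/mol in electronic energy above the reactant at its lowest located minimum at ωB97X-D/def2-SVP//B3LYP-D3(BJ)/def2-SVP in the gas phase, alongside a reaction energy of -5.0 kcal/mol in electronic energy between the separate, relaxed molecules of the two sides at ωB97X-D/def2-SVP//B3LYP-D3(BJ)/def2-SVP in the gas phase. Set against B3LYP-D3(BJ)/def2-SVP, ωB97X-D/def2-SVP//B3LYP-D3(BJ)/def2-SVP raises the barrier, counted from the reactant at its lowest located minimum, by 1.5 kcal/mol, both in electronic energy in the gas phase.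

Last comes the one level that differs in both functional and basis set. For the closure of N6-N5 it has a barrier of 22.7 kcal/mol in electronic energy above the reactant at its lowest located minimum at M06-2X/def2-TZVP//B3LYP-D3(BJ)/def2-SVP in the gas phase, and for the step as a whole a reaction energy of -3.9 kcal/mol in electronic energy between the separate, relaxed molecules of the two sides at M06-2X/def2-TZVP//B3LYP-D3(BJ)/def2-SVP in the gas phase. Set against B3LYP-D3(BJ)/def2-SVP, M06-2X/def2-TZVP//B3LYP-D3(BJ)/def2-SVP raises the barrier, counted from the reactant at its lowest located minimum, by 3.6 kcal/mol, both in electronic energy in the gas phase.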